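Which bonds have to be broken and made, and between which labelled atoms, in the step `COC(=O)[C@:1]12[C@@H](OC(C)=O)C[C@H:4]([CH:6]=[CH:2]1)[O:9][C:7]2=O>>COC(=O)[C:1]1=[CH:2][CH:6]=[CH:4]C[C@@H]1OC(C)=O.O=[C:7]=[O:9]`?

As drawn, from left to right, this step is a retro-Diels-Alder loss of carbon dioxide from the bicyclic adduct of a 2-pyrone and an alkene.

C1-C7 and C4-O9 are the two bonds that break, and no bond forms between atoms that are unconnected in the reactant. The reactant, `COC(=O)[C@@:1]12[CH:2]=[CH:6][C@@H:4](C[C@@H]1OC(C)=O)[O:9][C:7]2=O`, is a single molecule with three bridges between the bridgehead atoms C1 and C4: the alkene bridge of C2 and C6, the cyclic ester bridge of C7 and O9, and a saturated two-carbon bridge. C7 also carries a carbonyl oxygen in the reactant. The product side has two molecules. One is `O=[C:7]=[O:9]`, in which C7 stands between its carbonyl oxygen and O9, and O9-C7 rises to a double bond. The other is `COC(=O)[C:1]1=[CH:2][CH:6]=[CH:4]C[C@@H]1OC(C)=O`, a six-membered ring containing C1, C2, C6 and C4. In this ring, C1-C2 rises to a double bond, C6-C4 rises to a double bond, and C2-C6 drops to a single bond. The two new double bonds are conjugated through C2-C6. The methyl ester group sits on C1, and the ring carbon next to C1 bears an acetoxy group. C2, C4 and C6 each carry one hydrogen atom. C1 and C4 are stereocentres in the reactant and alkene carbons in the ring product, where the carbon bearing the acetoxy group is the one stereocentre drawn.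

For both reaction energies the reactant side's energy is taken off the product side's: a difference between the separate, relaxed molecules of the two sides; the geometries, the harmonic frequencies and the energies all come from one level, B3LYP-D3(BJ)/def2-SVP in the gas phase; in this class one molecule becomes two. The electronic reaction energy of this step, -9.2 kcal/mol, becomes -12.4 kcal/mol with zero-point energy: the correction amounts to -3.2 kcal/mol. Zero-point energy is what vibrations hold even at absolute zero; one molecule ends as two, so some vibrations have turned into free motion, and the product side holds less zero-point energy. Over all 8,144 computed steps in which one molecule becomes two, whatever their class, none larger than 24 non-hydrogen atoms, the corrections have their median at -3.8 kcal/mol; -5.0 kcal/mol to -2.4 kcal/mol holds four in five; where no class is known, take 3.8 kcal/mol off the electronic reaction energy and keep a margin of 1.4 kcal/mol. Narrowed to this class (384 counted steps) the median correction is -3.6 kcal/mol and four in five fall between -3.8 kcal/mol and -3.1 kcal/mol; this step lies inside that range. Knowing the class sharpens the estimate: take 3.6 kcal/mol off the electronic reaction energy of a further step to reach the one with zero-point energy, margin 0.5 kcal/mol, that range's farthest reach from its median; the margins told here describe the correction's spread, not the reaction energy's accuracy. The coarser rule, worked on this step, gives -13.0 kcal/mol where the calculation has -12.4 kcal/mol: 0.6 kcal/mol apart, inside the coarser rule's margin of 1.4 kcal/mol. By the class's rule the estimate is -9.2 kcal/mol less 3.6 kcal/mol, or -12.8 kcal/mol: a gap of 0.4 kcal/mol to the computed -12.4 kcal/mol, inside that rule's margin of 0.5 kcal/mol; of the two the class's rule lands nearer.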